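A: `[H]/[O+:3]=[C-:12]/[CH:8](C)CO>>C/[C:8](CO)=[CH:12]/[OH:3]` is the first reaction, `[H]/[O+:6]=[C-:11]\[CH:7]1C(O)=CC[C:2]1=O>>O=[C:2]1CC=C(O)[CH:7]=[C:11]1[OH:6]` the second reaction.

B: Take the first reaction. Describe C12 and what it bears.

A: The reactant `[H]/[O+:3]=[C-:12]/[CH:8](C)CO` is an open chain. C12 is drawn with a formal negative charge and has two neighbours, O3 and C8. O3 carries a hydrogen and a formal positive charge, and the bond between O3 and C12 is drawn double. C8 bears four things: C12, a methyl group, a hydroxymethyl group and the hydrogen H8.

B: H8 is on the carbon next to C12. Name the bonds that change.

A: H8 moves from C8 to its neighbour C12. C8-H8 breaks and C12-H8 forms. C12-O3 drops to a single bond, and C8-C12 rises to a double bond.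

B: Say what O3 has become in the product.

A: In `C/[C:8](CO)=[CH:12]/[OH:3]` both formal charges are gone. O3 is a plain hydroxyl group on a carbon-carbon double bond, C12 has the former H8 beside that group, and C8 keeps its methyl and hydroxymethyl groups.

B: The atoms around H8 make a small ring at the saddle point.

A: Three of the four named atoms, C8, C12 and H8, form it. O3 lies outside it, on a bond that changes.

B: Count the bonds to hydrogen in the reactant while the drawing is in view.

A: Eight: three in the methyl group, two in the methylene group, one on each oxygen, and the one that holds H8 on C8. All barriers here stand at ωB97M-V/def2-TZVP on geometries from B3LYP-D3(BJ)/def2-SVP in the gas phase; each barrier is counted from the minimum at the reactant end of the path. A frequency calculation at B3LYP-D3(BJ)/def2-SVP gives the zero-point and thermal terms; the temperature is 298.15 K. The barrier of the first reaction, kind by kind, in kcal/mol: 17.9 (electronic energy), 15.5 (with zero-point energy), 15.3 (enthalpy), 15.9 (free energy, harmonic, 1 atm), 15.9 (free energy, low modes after Grimme, 1 M).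

B: Now the second reaction. Describe the ring that holds C7.

A: The reactant is `[H]/[O+:6]=[C-:11]\[CH:7]1C(O)=CC[C:2]1=O`. Its ring has five members, all carbon. Going round from C7 there is a carbon with a hydroxyl group, doubly bonded to the next carbon, then a methylene group, then the carbonyl carbon C2, which is bonded back to C7. Outside the ring C7 bears a hydrogen and C11. C11 has a formal negative charge and two neighbours, C7 and O6. O6 carries a hydrogen and a formal positive charge, and the bond between O6 and C11 is drawn double.

B: Name what happens to C2.

A: C2 moves from C7 to C11 and takes its carbonyl oxygen along. C2-C7 breaks and C11-C2 forms. C11-O6 drops to a single bond, and C11-C7 rises to a double bond.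

B: C11 then enters the ring.

A: The product is `O=[C:2]1CC=C(O)[CH:7]=[C:11]1[OH:6]`. Its ring has six members. C11 stands between C2 and C7, O6 is a plain hydroxyl group on C11, and the formal charges are gone. The other hydroxyl group, its double bond, the methylene group and the carbonyl group are all kept.

B: Give the ring at the saddle point, and the bonds to hydrogen.

A: C2, C7 and C11 form a ring of three, and O6 lies outside it on a bond that changes. The reactant has six bonds to hydrogen: one on O6, one in the ring's hydroxyl group, one on C7, one on the alkene carbon and two in the methylene group. The second reaction's barrier in kcal/mol: electronic energy 16.9; with zero-point energy 16.1; enthalpy 16.1; free energy (harmonic, 1 atm) 16.3; free energy (low modes after Grimme, 1 M) 16.2. A move of the standard state from 1 atm to 1 M changes neither free-energy barrier: one species goes in and one saddle point comes out in each reaction. What is left of the last step once the standard state is set aside, about -0.1 in the first reaction and about -0.1 kcal/mol in the second, is the low modes' treatment after Grimme.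

B: Set the two charged carbon atoms side by side.

A: Each reactant has a carbon with a formal negative charge, doubly bonded to a positively charged oxygen that bears a hydrogen. In each, something on the neighbouring carbon shifts over to the charged carbon. Each product has a hydroxyl group on a carbon-carbon double bond that the reactant did not have. The differences are several. One reactant is an open chain with a methyl and a hydroxymethyl group; the other is a ring with a carbonyl group, a hydroxyl group and a double bond of its own. One shift moves a hydrogen and leaves the carbon skeleton alone; the other moves a carbonyl carbon and turns a ring of five into a ring of six. Read off the changing bonds, in the first reaction a hydrogen is among the atoms whose bonds form or break, in the second reaction none is; both start from one molecule and end as one.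

B: Put the hydrogen shift and the carbonyl-carbon shift next to each other.

A: For the two shifts, in electronic energy and in free energy (low modes after Grimme, 1 M) alike the two barriers lie within 1.0 kcal/mol of each other. Hydrogen shift beside carbon shift, adding zero-point energy moves the first reaction's barrier by -2.4 and the second reaction's by -0.8 kcal/mol: the first reaction's step is the lower by 1.6 kcal/mol.

B: Bring in the bonds to hydrogen counted off the drawings.

A: In the calculation, the first reaction has eight modes above 2,500 cm-1 in the reactant and seven at the saddle point; the second has six and six; in both the first count equals the number of bonds to hydrogen atoms. Split into the stretches of bonds to hydrogen and everything else, of the two zero-point steps the modes above 2,500 cm-1 give -4.3 in the first reaction and +0.8 kcal/mol in the second, 5.1 kcal/mol apart, the lower in the first reaction; all other modes together give +1.9 in the first and -1.6 kcal/mol in the second. The zero-point step is the lower where a hydrogen is among the atoms whose bonds form or break, as in 79 of 100 pairs of this kind. In the first reaction the bond to hydrogen that is being broken has lost its stiff stretch at the saddle point: that motion has become the way over the barrier; half a quantum of a stretch near 3,000 cm-1, some 4 kcal/mol, is no longer there to be paid.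

B: Place the shift of H8 among its own kind.

A: The first reaction's zero-point step, -2.4 kcal/mol, lies above the last tenth of the 830 reactions from one molecule, where a hydrogen goes from carbon to carbon: median -3.7, first and last tenth -5.2 and -2.7 kcal/mol. For the migrating carbonyl carbon, -0.8 kcal/mol is the second reaction's zero-point step; the 665 reactions from one molecule with no hydrogen among the atoms whose bonds form or break, whose changing bonds close a ring of three, have a median of -1.8, with the first tenth at -2.6 and the last at -1.0 kcal/mol: it lies above the last.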